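Look at the nitrogen of this five-membered lactam: it carries a trimethylsilyl group, and right next to it in the ring stands the carbonyl carbon with its oxygen. The step as drawn is `C[Si:9](C)(C)[N:4]1CCC[C:8]1=[O:2]>>C[Si:9](C)(C)[O:2][C:8]1=[N:4]CCC1`.

Start on the left. Si9 bears three methyl groups and sits on N4. N4 is a ring atom with three neighbours: Si9, C8 and a methylene carbon. C8 is the carbonyl carbon, bonded to N4, to O2 and to a second methylene carbon. The ring holds one nitrogen and four carbons, and three of those carbons are methylene groups.

Now the right-hand side. The silyl group stands on O2, and O2 links C8 to Si9. N4 no longer carries silicon; it has a double bond to C8 and a single bond to its methylene neighbour, and nothing else. The product is a cyclic silyl imidate. Every atom on the left appears again on the right, so the two structures are isomers. The arrow shows one molecule on each side, with no other reagent drawn. The three methyl groups stay on silicon, and the five-membered ring is still there in the product.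

Counting the changes at the bench chemist's level, one bond to silicon breaks and one bond to silicon forms. The carbon-oxygen double bond of the carbonyl group becomes a single bond, and the carbon-nitrogen single bond in the ring becomes a double bond. The silyl group has gone from one end of a nitrogen-carbon-oxygen chain to the other, with the carbonyl carbon in the middle of that chain. How high is the pass for that shift?

No structure was relaxed in a solvent: each number there rests on single points at the gas-phase geometries and is set against the gas phase; energies are electronic, at B3LYP-D3(BJ)/def2-SVP, the barrier counted from the minimum at the reactant end of the path; 0.5 kcal/mol or less counts as about the same. The calculation finds a barrier of 27.6 kcal/mol in the gas phase. With the conductor-like model, acetonitrile raises the barrier by 1.6 kcal/mol; toluene raises it by 0.8 kcal/mol. With SMD, acetonitrile raises the barrier by 0.9 kcal/mol; toluene raises it by 0.4 kcal/mol: the second counts as about the same as in the gas phase. Between the conductor-like model and SMD the barrier differs most for acetonitrile: by 0.7 kcal/mol, SMD's being the lower. The charges are IAO charges. The labelled atoms are the silicon Si9, the ring nitrogen N4, the ring carbon C8 and the oxygen O2 on it; Si9-O2 forms, Si9-N4 breaks, N4-C8 rises to a double bond and C8-O2 drops to a single bond. Signs aside, the labelled atoms bear about as much charge at the transition state as at the reactant end of the path: within 0.10 e. In every 100 of the 8,461 steps computed alike whose labelled atoms bear about as much charge, signs aside, at the transition state, within 0.10 e, acetonitrile in the conductor-like model lowers the barrier in 54, raises it in 13 and leaves it about the same in 33: this step belongs to the 13 with the higher barrier; in SMD acetonitrile raises this step's barrier.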